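`CC[C:2]#[N+:4][O-:9].CO/[CH:8]=[CH:7]/C=O`

On C2 of `CC[C:2]#[N+:4][O-:9]` sits an ethyl group, and that is the only substituent this molecule carries. C2 is triply bonded to N4, N4 bears a formal positive charge, and O9, bonded to N4, bears a formal negative charge. C2, N4 and O9 make up an unbranched chain with the oxygen at its end.

The other molecule, `CO/[CH:8]=[CH:7]/C=O`, is a small aldehyde with a carbon-carbon double bond between C8 and C7. C8 bears a methoxy group and one hydrogen. C7 bears the aldehyde group and one hydrogen, so the aldehyde carbon is joined directly to the double bond. The methoxy and aldehyde groups are drawn on opposite sides of that double bond.

The two molecules join at both ends of the chain. C2 meets C8, the carbon with the methoxy group, and O9 meets C7, the carbon with the aldehyde group. C2-C8 forms and O9-C7 forms in the same step. In that step C2-N4 drops to a double bond and C8-C7 drops to a single bond.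

The product is `CC[C:2]1=[N:4][O:9][C@H:7](C=O)[C@H:8]1OC`, and it contains a ring of five atoms: going round, C2, N4, O9, C7 and C8. The ethyl group stays on C2, which is now a ring carbon double-bonded to N4. The methoxy group stays on C8, the ring neighbour of C2. The aldehyde group stays on C7, the ring neighbour of O9. These two groups therefore stand on adjacent ring carbons, each of which keeps its hydrogen. Nothing leaves: every atom of both molecules ends up in the product. As drawn, this reaction is a 1,3-dipolar cycloaddition of a nitrile oxide to an alkene; a card of that class is counted over 40 such reactions that we have computed ourselves, each with a path that joins its two ends; all of them pair a nitrile oxide with an (E)-1,2-disubstituted alkene, come from parent structures in which the group on the nitrile oxide's carbon and the (E) group on the beta carbon of the enal are varied, and have 9 to 11 non-hydrogen atoms in all. At ωB97M-V/def2-TZVP//B3LYP-D3(BJ)/def2-SVP in the gas phase, all energies are electronic; a barrier counts from the separated molecules. On the card the middle eight tenths of the barriers run from 8.7 kcal/mol to 16.8 kcal/mol, around a median of 11.9 kcal/mol. With each member left out in turn, the median of the others misses its barrier by 2.6 kcal/mol on the mean and comes within two kcal/mol for 45% of them. For this reaction the estimate, the median of the other members, is 11.8 kcal/mol. The calculation gives a barrier of 16.7 kcal/mol. Against the card's middle eight tenths this barrier lies at the span's upper edge. The estimate is 4.9 kcal/mol too low; this miss is larger than the card's mean error, 2.6 kcal/mol. At the saddle point, for C2-C8 eight of ten of the card's reactions have 2.07 Å to 2.26 Å, the card estimates 2.17 Å, and the calculation gives 2.00 Å; for O9-C7 eight of ten of the card's reactions have 2.21 Å to 2.47 Å, the card estimates 2.35 Å, and the calculation gives 2.35 Å. As judged by how far its bonds have changed, the saddle point is early.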